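The ring in which the bonds change holds five reacting atoms at the saddle point, and they can be read off the reaction as drawn: `COC/[CH:7]=[S+:6]/[O-:2].C[C:4]#[C:5]Br>>COC[C@H:7]1[S:6][O:2][C:4](C)=[C:5]1Br`. These atoms are C7, S6 and O2 of the one molecule and C4 and C5 of the other. As drawn, from left to right, this step is a 1,3-dipolar cycloaddition of a sulfine (a thiocarbonyl oxide) to an alkyne.

In the sulfine `COC/[CH:7]=[S+:6]/[O-:2]`, C7 carries a hydrogen and the methoxymethyl group, S6 stands between C7 and O2, and the formal charges lie on S6 and O2. In the alkyne `C[C:4]#[C:5]Br`, C4 bears the methyl group and C5 bears the bromine. Two bonds form: C7-C5 joins one end of the sulfine to the bromine-bearing carbon, and O2-C4 joins the other end to the methyl-bearing carbon. C7-S6 drops to a single bond. C4 and C5, joined by a triple bond in the alkyne, are joined by a double bond in the product, and the formal charges are gone there.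

How high is the barrier to this closure, and how far does that number differ from level to level? The saddle point and the minima on both sides were optimised at B3LYP-D3(BJ)/def2-SVP. Three further levels, B3LYP/def2-SVP, PBE0-D3(BJ)/def2-TZVP and M06-2X/def2-TZVP, are single points on those geometries. What follows is electronic energy at B3LYP-D3(BJ)/def2-SVP in the gas phase wherever nothing else is named, with each barrier counted from the separated molecules.

The shifts come one level at a time. For the first of the three, in electronic energy in the gas phase, the change from B3LYP-D3(BJ)/def2-SVP to B3LYP/def2-SVP//B3LYP-D3(BJ)/def2-SVP raises the barrier, counted from the separated molecules, by 9.3 kcal/mol. For the second, the calculation has it that in electronic energy in the gas phase, the change from B3LYP-D3(BJ)/def2-SVP to PBE0-D3(BJ)/def2-TZVP//B3LYP-D3(BJ)/def2-SVP raises the barrier, counted from the separated molecules, by 8.3 kcal/mol. With the third, in electronic energy in the gas phase, the change from B3LYP-D3(BJ)/def2-SVP to M06-2X/def2-TZVP//B3LYP-D3(BJ)/def2-SVP raises the barrier, counted from the separated molecules, by 11.6 kcal/mol.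

Now the barriers themselves. The optimised saddle point carries a barrier of 8.4 kcal/mol in electronic energy above the separated molecules at B3LYP-D3(BJ)/def2-SVP in the gas phase. In the order of the shifts, the step then has a barrier of 17.7 kcal/mol in electronic energy above the separated molecules at B3LYP/def2-SVP//B3LYP-D3(BJ)/def2-SVP in the gas phase. Next comes a barrier of 16.7 kcal/mol in electronic energy above the separated molecules at PBE0-D3(BJ)/def2-TZVP//B3LYP-D3(BJ)/def2-SVP in the gas phase. The last entry for this saddle point is a barrier of 20.0 kcal/mol in electronic energy above the separated molecules at M06-2X/def2-TZVP//B3LYP-D3(BJ)/def2-SVP in the gas phase.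

What separates the two starting molecules from the product, a five-membered ring of C7, S6, O2, C4 and C5? The closure comes with a -72.5 kcal/mol reaction energy in electronic energy between the separate, relaxed molecules of the two sides at B3LYP-D3(BJ)/def2-SVP in the gas phase. The next figure for the same two sides is a -64.9 kcal/mol reaction energy in electronic energy between the separate, relaxed molecules of the two sides at B3LYP/def2-SVP//B3LYP-D3(BJ)/def2-SVP in the gas phase. Then comes a -61.6 kcal/mol reaction energy in electronic energy between the separate, relaxed molecules of the two sides at PBE0-D3(BJ)/def2-TZVP//B3LYP-D3(BJ)/def2-SVP in the gas phase. The calculation closes the series with a -59.1 kcal/mol reaction energy in electronic energy between the separate, relaxed molecules of the two sides at M06-2X/def2-TZVP//B3LYP-D3(BJ)/def2-SVP in the gas phase.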